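`CC(C)(C)[C:6]#[N+:3][CH2-:8].FC(F)(F)[C:1]#[CH:5]`

Two new bonds have to be made, C6-C1 and C8-C5, and as drawn no bond breaks. The partners are `CC(C)(C)[C:6]#[N+:3][CH2-:8]` and `FC(F)(F)[C:1]#[CH:5]`, and the result is `CC(C)(C)[C:6]1=[N:3][CH2:8][CH:5]=[C:1]1C(F)(F)F`.

What do the drawn structures say about the atoms involved? C6 carries the tert-butyl group and is joined to N3, which bears the formal positive charge. C8 is the methylene end with the formal negative charge, also joined to N3. In the alkyne, C1 carries the trifluoromethyl group and C5 carries a hydrogen. The triple bond drawn for C6-N3 is a double bond in the product. The triple bond drawn for C1-C5 is likewise a double bond in the product.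

What shape does the passage take? C6, N3 and C8 come from one partner, C1 and C5 from the other, so the reacting atoms close a ring of five atoms at the transition state. The product is itself a five-membered ring in which both formal charges are gone.

How high is the saddle point, and from where is the height counted? A convention comes before any value: energies are given in electronic energy at ωB97M-V/def2-TZVP//B3LYP-D3(BJ)/def2-SVP in the gas phase, unless something else is named, and a barrier is counted from the complex of the two partners.

Under that convention, the climb to the ring closure comes out as a barrier of 3.9 kcal/mol in electronic energy above the complex of the two partners at ωB97M-V/def2-TZVP//B3LYP-D3(BJ)/def2-SVP in the gas phase.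

What do other levels give for the very same geometries? Set side by side, on the geometries optimised at B3LYP-D3(BJ)/def2-SVP, the saddle point's and those of the minima on both sides, the barrier in electronic energy above the complex of the two partners in the gas phase comes to 2.7 kcal/mol at B3LYP-D3(BJ)/def2-SVP, 3.1 kcal/mol at B3LYP-D3(BJ)/def2-TZVP, 3.7 kcal/mol at M06-2X/6-311+G(d,p), 4.4 kcal/mol at M06-2X/def2-TZVP and 3.9 kcal/mol at ωB97M-V/def2-TZVP.

How does a change of basis set alone act on the value from the geometry's own level? Set against B3LYP-D3(BJ)/def2-SVP, B3LYP-D3(BJ)/def2-TZVP//B3LYP-D3(BJ)/def2-SVP moves the barrier, counted from the complex of the two partners, by 0.4 kcal/mol, which counts as about the same, both in electronic energy in the gas phase.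

And what comes of changing the functional as well? Set against B3LYP-D3(BJ)/def2-SVP, M06-2X/def2-TZVP//B3LYP-D3(BJ)/def2-SVP raises the barrier, counted from the complex of the two partners, by 1.7 kcal/mol, both in electronic energy in the gas phase.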